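The ring of atoms in which the bonds change holds six atoms at the saddle point of this step, which runs from one molecule to two: `[H]/N=[C:6]([C:5](C)=O)/[CH:7]=[CH:2]\[CH3:4]>>C[CH:5]=O.N=[C:6]=[CH:7][CH:2]=[CH2:4]`. This step is classed by the bonds that change in it: a carbon-hydrogen bond forms, a carbon-carbon bond breaks, a carbon-hydrogen bond breaks, two carbon-carbon single bonds become double bonds and a carbon-carbon double bond becomes a single bond; the other members are steps that start from one molecule, taken from two public data sets and computed anew, that share this pattern. Membership goes by the changing bonds and by which of them share an atom, not by what else the molecule bears; the largest member has 9 non-hydrogen atoms.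

The starting molecule, `[H]/N=[C:6](/[CH:7]=[CH:2]\[CH3:4])[C:5](C)=O`, is an open chain with no ring as drawn. Its centre is C6, which carries a double bond to a nitrogen bearing one hydrogen. C6 also holds two carbon neighbours. One is C5, the carbonyl carbon of an acetyl group, with its oxygen and a methyl group. The other is C7, the near end of a propenyl arm. In that arm C7 is double-bonded to C2, each of these two carries one hydrogen, and C2 holds C4, a methyl carbon with H4 among its three hydrogens. At the saddle point the ring runs H4, C5, C6, C7, C2, C4. C4-H4 breaks and C5-H4 is the new bond. C5-C6 breaks, and this parts the molecule in two. C4-C2 rises to a double bond, C7-C2 drops to a single bond and C6-C7 rises to a double bond. The products are acetaldehyde, `C[CH:5]=O`, whose C5 now bears the former H4, and the ketenimine `[CH2:4]=[CH:2][CH:7]=[C:6]=N`, whose C6 bears two double bonds, one to nitrogen and one to C7.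

In this class one molecule passes through the saddle point; level, geometries and harmonic frequencies: B3LYP-D3(BJ)/def2-SVP; an ideal gas, 298.15 K, 1 atm; barriers count from the minimum at the reactant end of the path. A free energy of activation holds more than the electronic barrier: the changes in zero-point energy and thermal enthalpy, and the entropy change times minus the temperature. This step's barrier is 58.6 kcal/mol in electronic energy and 55.9 kcal/mol in free energy: a correction of -2.7 kcal/mol. 30 steps of the class are counted: their median correction is -4.2 kcal/mol, and four of five run from -5.5 kcal/mol to -2.7 kcal/mol; this step's correction lies at the upper end of that range. With only the electronic barrier of a further step in hand: take off 4.2 kcal/mol, keep 1.5 kcal/mol as margin; at least four of five counted steps lay inside. Here: 58.6 kcal/mol less 4.2 kcal/mol leaves 54.4 kcal/mol, against 55.9 kcal/mol computed: 1.5 kcal/mol apart, inside the margin. With the geometries unchanged, a better level, ωB97M-V/def2-TZVP, gives this step an electronic barrier of 65.9 kcal/mol.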